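I start with the drawing: `CC[C:6](C)=[N+:7]=[N-:8].C[Se][CH:2]=[CH2:3]>>CC[C@@:6]1(C)[N:7]=[N:8][CH2:3][C@H:2]1[Se]C`. C6 carries a methyl and an ethyl group and is joined to N7, which is joined to the terminal N8. On the other molecule, C2 carries the methylselanyl group and C3 is a plain methylene end. To fix the names, partner A is `CC[C:6](C)=[N+:7]=[N-:8]`, which bears C6, N7 and N8, and partner B is `[CH2:3]=[CH:2][Se]C`, which bears C2 and C3.

What has to happen? C6-C2 forms. N8-C3 forms. That gives a ring of five atoms: C6, N7, N8, C3, C2. C2-C3 drops to a single bond, and so does C6-N7. Nothing breaks outright.

Now the expectation, read from the structures alone. The forecaster reasoned that C6 is the nucleophilic end of its molecule and that the two alkyl groups make the diazo compound fairly reactive. It reasoned that the selenium lone pair pushes density onto C3, and mistakenly took this to mean that C2 should be the less attractive carbon for C6, though that push by itself would make C3 the less attractive one for a nucleophile. The forecaster thought that joining two substituted carbons would add to the cost. On that reasoning, the climb should be harder than for a plain alkene. On geometry, the forecaster argued that the dipole carbon carries the larger coefficient and forms the stronger bond. C6-C2 was expected to be the shorter contact and the more advanced bond.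

I go to the saddle point. The optimised structure has lengths of 2.29 Å for C6-C2 and 2.21 Å for N8-C3 at the transition state. On the carbon-carbon contact, the forecast of 2.28 Å for C6-C2 came out 0.01 Å too short, which counts as a hit. The forecast of 2.40 Å for N8-C3 came out 0.19 Å too long.

How far has each bond come? A convention before I read anything: bond orders are Wiberg bond orders in the IAO basis and charges are IAO charges, at B3LYP-D3(BJ)/def2-SVP. I find C6-C2 with a bond order of 0.34 at the transition state and N8-C3 with a bond order of 0.33. As for the sequence, along the path C6-C2 and N8-C3 change together. Between the two bonds, then: the blind forecast that C6-C2 would be further along than N8-C3 at the transition state does not hold: at the transition state, C6-C2 and N8-C3 are about equally far along. Where does this point lie on the way? This is an early transition state.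

Which way do electrons move? In the calculation partner A has given up 0.13 e of charge at the transition state.

Now energy. One statement covers it: what follows is electronic energy at ωB97M-V/def2-TZVP on geometries from B3LYP-D3(BJ)/def2-SVP in the gas phase wherever nothing else is named, with each barrier counted from the complex of the two partners. How high is the climb? The calculation finds a barrier in electronic energy above the complex of the two partners at ωB97M-V/def2-TZVP//B3LYP-D3(BJ)/def2-SVP in the gas phase that comes to 15.5 kcal/mol. Where does the step end? The ring closes with a reaction energy of -37.4 kcal/mol in electronic energy between the minima at the two ends of the path at ωB97M-V/def2-TZVP//B3LYP-D3(BJ)/def2-SVP in the gas phase. Back to the height of the climb: the blind forecast of 20.0 kcal/mol for the barrier in electronic energy above the complex of the two partners at ωB97M-V/def2-TZVP//B3LYP-D3(BJ)/def2-SVP in the gas phase came out 4.5 kcal/mol too high.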